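`C[Si](C)(C)/[CH:2]=[CH:3]/[CH2:7][B:1](Cl)Cl>>C[Si](C)(C)[C@H:2]([CH:3]=[CH2:7])[B:1](Cl)Cl`

`CCO/[CH:2]=[CH:3]/[CH2:7][B:1](Cl)Cl>>CCO[C@@H:2]([CH:3]=[CH2:7])[B:1](Cl)Cl`

Each of the two reactions drawn here, read from left to right, is a 1,3-borotropic shift of an allylboron compound.

The single change between the two structures is the group on C2: a trimethylsilyl group, bonded through silicon, in the trimethylsilyl member, and an ethoxy group, bonded through oxygen, in the ethoxy member. Each reactant is built on a three-carbon allyl chain, C7-C3-C2, with a dichloroboryl group on the methylene end C7 and a carbon-carbon double bond between C3 and C2. Boron B1 carries two chlorine atoms, and both remain on it in the product. In both reactions the B1-C7 bond breaks and the B1-C2 bond forms in the same step. C3-C2 drops to a single bond, and C7-C3 rises to a double bond. The changed group stands directly on C2, the atom that receives the new bond to boron, and C3 lies between C2 and C7, the atom that parts from boron. In each product, C2 holds four different substituents: a hydrogen atom, the changed group, the dichloroboryl group and a vinyl group made up of C3 and C7, with C7 as its terminal methylene carbon.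

All barriers here are electronic energies from one level, B3LYP-D3(BJ)/def2-SVP; for either member a barrier is the height above the reactant at its lowest located minimum; each structure is the one optimised in the gas phase, with the solvent model added by a single-point calculation; which barrier is the lower is said only for gaps over 1.0 kcal/mol. The trimethylsilyl member's barrier stands at 21.2 kcal/mol and the ethoxy member's at 28.6 kcal/mol in the gas phase: the two lie 7.4 kcal/mol apart, and the trimethylsilyl member has the lower barrier. The barriers in a conductor-like polarizable continuum model of acetonitrile are 18.4 kcal/mol for the trimethylsilyl member and 26.3 kcal/mol for the ethoxy member, a gap of 7.9 kcal/mol with the trimethylsilyl member as the lower. Set against the gas phase, the conductor-like model of acetonitrile moves the trimethylsilyl member's barrier by -2.8 kcal/mol and the ethoxy member's by -2.3 kcal/mol; taken as the ethoxy member's barrier less the trimethylsilyl member's, the gap is +7.4 kcal/mol in the gas phase and +7.9 kcal/mol in the conductor-like model of acetonitrile, a move of 0.5 kcal/mol. Taking the counted pairs of the class together, 130 pairs of 95 reactions, the same change of medium moves a barrier by 2.6 kcal/mol in the median and a pair's gap by 0.3 kcal/mol, sizes without sign; eight of ten gaps move by 0.5 kcal/mol or less; where the gap is called in the gas phase, in 88 pairs, the order holds in the conductor-like model of acetonitrile in 82, turns in none and is too close to call in 6; the count takes in this pair too. Turning to a further pair of the class, take the gap in the gas phase as the estimate of the gap in the conductor-like model of acetonitrile, usually to within 0.5 kcal/mol; a barrier by itself moves by 2.6 kcal/mol in the median, at least twice as far as a gap (0.3 kcal/mol); these numbers leave aside how near the continuum model comes to the truth. This pair's own move of the gap, 0.5 kcal/mol, lies within the 0.5 kcal/mol that covers eight cases of ten; the order of the two holds, with the trimethylsilyl member the lower in the gas phase as in the conductor-like model of acetonitrile.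

How often such an estimate holds was counted on some computed cases of the class; for further cases it may hold less often.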